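Two bonds have to be made in `c1ccc([C:9]#[N+:6][S-:2])cc1.CCO[C:7](C)=[CH2:1]>>CCO[C@@:7]1(C)[C:9](c2ccccc2)=[N:6][S:2][CH2:1]1`: C9-C7 and S2-C1. No pair of bonded atoms comes apart. On the way C7-C1 drops to a single bond, and C9-N6, drawn triple on the left, is drawn double on the right. As drawn, from left to right, this step is a 1,3-dipolar cycloaddition of a nitrile sulfide to an alkene.

The sulfur end of the chain S2, N6, C9 goes onto C1, the methylene end of the alkene. C9, which carries the phenyl ring, goes onto C7, which carries the ethoxy and methyl groups. The product is a five-membered ring of one sulfur, one nitrogen and three carbons.

Anyone planning this reaction from a calculation is handed a barrier, and a barrier always belongs to some level. The saddle point and the minima on both sides were optimised at B3LYP-D3(BJ)/def2-SVP; every other level here is a single point on those geometries. How high is the barrier at the level of the geometries? What do the other levels give for this one saddle point? And how far does each number lie from the first?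

From here on, energies are given in electronic energy at B3LYP-D3(BJ)/def2-SVP in the gas phase and a barrier is counted from the separated molecules, unless something else is named. The calculation puts this step at a barrier that comes to 11.0 kcal/mol above the separated molecules, in electronic energy at B3LYP-D3(BJ)/def2-SVP in the gas phase. Swapping the basis set gives a barrier that comes to 10.9 kcal/mol above the separated molecules, in electronic energy at B3LYP-D3(BJ)/6-31G(d)//B3LYP-D3(BJ)/def2-SVP in the gas phase. Another functional on the first basis set gives a barrier that comes to 10.6 kcal/mol above the separated molecules, in electronic energy at PBE0-D3(BJ)/def2-SVP//B3LYP-D3(BJ)/def2-SVP in the gas phase. A further functional on that basis set gives a barrier that comes to 15.0 kcal/mol above the separated molecules, in electronic energy at ωB97X-D/def2-SVP//B3LYP-D3(BJ)/def2-SVP in the gas phase. A different functional with a different basis set gives a barrier that comes to 19.2 kcal/mol above the separated molecules, in electronic energy at M06-2X/def2-TZVP//B3LYP-D3(BJ)/def2-SVP in the gas phase.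

Now the other end of the path, the product set against the two starting molecules. The step has a reaction energy that comes to -37.5 kcal/mol between the separate, relaxed molecules of the two sides, in electronic energy at B3LYP-D3(BJ)/def2-SVP in the gas phase. The swapped basis set brings a reaction energy that comes to -39.1 kcal/mol between the separate, relaxed molecules of the two sides, in electronic energy at B3LYP-D3(BJ)/6-31G(d)//B3LYP-D3(BJ)/def2-SVP in the gas phase. The second functional yields a reaction energy that comes to -45.9 kcal/mol between the separate, relaxed molecules of the two sides, in electronic energy at PBE0-D3(BJ)/def2-SVP//B3LYP-D3(BJ)/def2-SVP in the gas phase. The one after it yields a reaction energy that comes to -44.5 kcal/mol between the separate, relaxed molecules of the two sides, in electronic energy at ωB97X-D/def2-SVP//B3LYP-D3(BJ)/def2-SVP in the gas phase. The last pairing of functional and basis set comes out with a reaction energy that comes to -38.9 kcal/mol between the separate, relaxed molecules of the two sides, in electronic energy at M06-2X/def2-TZVP//B3LYP-D3(BJ)/def2-SVP in the gas phase.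

Back to the barrier, with each level taken against the level of the geometries. For the swapped basis set, from B3LYP-D3(BJ)/def2-SVP to B3LYP-D3(BJ)/6-31G(d)//B3LYP-D3(BJ)/def2-SVP the barrier, counted from the separated molecules, moves by 0.1 kcal/mol: the two values count as about the same; both barriers are in electronic energy in the gas phase. For the second functional, from B3LYP-D3(BJ)/def2-SVP to PBE0-D3(BJ)/def2-SVP//B3LYP-D3(BJ)/def2-SVP the barrier, counted from the separated molecules, moves by 0.4 kcal/mol: the two values count as about the same; both barriers are in electronic energy in the gas phase. For the one after it, from B3LYP-D3(BJ)/def2-SVP to ωB97X-D/def2-SVP//B3LYP-D3(BJ)/def2-SVP the barrier, counted from the separated molecules, rises by 4.0 kcal/mol; both barriers are in electronic energy in the gas phase. For the last pairing, from B3LYP-D3(BJ)/def2-SVP to M06-2X/def2-TZVP//B3LYP-D3(BJ)/def2-SVP the barrier, counted from the separated molecules, rises by 8.2 kcal/mol; both barriers are in electronic energy in the gas phase.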